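The bonds to be made and broken can be read off the labelled reaction `c1c(ccc(c1)C(Nc1ccc(cc1)-c1n(c(S)nn1)N)=O)-[c:1]1[n:11][n:2][c:8]([n:3][n:5]1)C.C1[CH:6]=[CH:4]C1>>c1cc(NC(=O)c2ccc(cc2)[C@:1]23[N:5]=[N:3][C@@:8]([N:2]=[N:11]2)(C)[C@H:4]2[C@@H:6]3CC2)ccc1-c1n(c(S)nn1)N`. C1-C6 and C8-C4 form, and no drawn connection between two atoms breaks outright. C6-C4 falls to a single bond. N11-C1, C1-N5, C8-N2 and C8-N3 each drop to a single bond, and N2-N11 and N5-N3 each rise to a double bond. The reaction is a cycloaddition of an alkene to a tetrazine, as far as the bicycle that still holds nitrogen.

The substrate holds a six-membered ring of four nitrogens and two carbons, and the cyclobutene is a four-membered carbon ring. The two ring carbons of the substrate that react bear unlike groups: C8 carries a methyl group, and C1 carries a benzene ring that bears an amide group. C6 and C4 are the alkene carbons, each bonded to one hydrogen and one methylene of the four-membered ring. In the product, C1 and C8 are bridgeheads, linked through N2-N11, through N5-N3 and through C6-C4. Three questions are open. Do the unlike groups on C1 and C8 show up in the two new bonds at the saddle point? Which partner gives up charge to the other? How high does the barrier lie? The neural network potential OrbMol v2 supplied geometries and energies. The potential approximates ωB97M-V with def2-TZVPD. Geometries and energies both include a correction from a small network taught on related steps at the potential's target DFT level.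

How long are the new bonds at the saddle point? C8-C4 in the transition state, 2.12 Å, is shorter than C1-C6, 2.18 Å. For comparison, the calculation returns a C1-C6 separation of 1.55 Å at the path's product end and a C8-C4 distance of 1.54 Å at the end of the path. How far have the bonds changed? GFN2-xTB provided both the charges and the Wiberg bond orders. The new bonds carry a C1-C6 bond order of 0.27 at the saddle point and a C8-C4 bond order of 0.31. The alkene bond of the cyclobutene stands at a C6-C4 bond order of 1.52. In the ring of the substrate, the bonds to C1 show an N11-C1 bond order of 1.24 and a C1-N5 bond order of 1.23. The bonds to C8 show a C8-N2 bond order of 1.23 and a C8-N3 bond order of 1.22. The two nitrogen pairs reach an N2-N11 bond order of 1.53 and an N5-N3 bond order of 1.55.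

And the charge? The substrate has taken up electron density at the saddle point, and the cyclobutene has given up electron density at the saddle point.

Now the energies: barriers count from the separate molecules, in gas-phase electronic energy. This step has a barrier of 8.4 kcal/mol. How do the two sides of the reaction compare? The balance is an energy change of -29.6 kcal/mol between the isolated, relaxed molecules of the two sides. The barrier rests on one initial conformer.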